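Which groups sit on or next to the reacting atoms in `COC(=O)[CH:2]=[N+:6]=[N-:1].C/[N:9]=[CH:7]/CCC#N>>COC(=O)[C@H:2]1[N:6]=[N:1][N:9](C)[C@H:7]1CCC#N`? The step drawn here, read from left to right, is a 1,3-dipolar cycloaddition of a diazo compound to an imine.

What does the diazo compound `COC(=O)[CH:2]=[N+:6]=[N-:1]` carry? C2 bears one hydrogen and a methyl ester group, whose carbonyl carbon is bonded directly to C2. C2 is double-bonded to N6, which carries a formal positive charge. N6 is double-bonded in turn to the terminal nitrogen N1, which carries a formal negative charge.

What does the imine `C/[N:9]=[CH:7]/CCC#N` carry? Its double bond runs between C7 and N9. N9 bears a methyl group. C7 bears one hydrogen and a chain of two methylene groups that ends in a cyano group. The cyano group is therefore not attached to a reacting atom.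

Which atoms of the two molecules become joined? Two bonds form. The new bond C2-C7 joins the carbon of the diazo compound to the carbon of the imine, and the new bond N1-N9 joins the terminal nitrogen to the imine nitrogen.

What happens to the double bonds already present? C2-N6 drops to a single bond, and C7-N9 drops to a single bond. N6-N1 is drawn as a double bond on both sides of the arrow.

What is new in the product `COC(=O)[C@H:2]1[N:6]=[N:1][N:9](C)[C@H:7]1CCC#N`? The two new bonds close a ring of five atoms: C2, N6, N1, N9 and C7. C2 now bears its hydrogen and the ester group, C7 its hydrogen and the cyano-ending chain, and N9 its methyl group. C2 and C7 are drawn as stereocentres, and the formal charges are gone.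

Counted from the separated molecules: electronic energies, gas phase, geometries from B3LYP-D3(BJ)/def2-SVP throughout.

This step's barrier reads 28.3 kcal/mol at B3LYP/def2-SVP and 19.6 kcal/mol at B3LYP-D3(BJ)/def2-SVP, a move by -8.7 kcal/mol.

Among the 54 steps of its class computed alike the median move is -8.5 kcal/mol; between -10.2 kcal/mol and -6.6 kcal/mol lie eight of ten: this step lies inside that span.

What to allow for on a next step of this class computed alike: 1.9 kcal/mol around the barrier at B3LYP/def2-SVP with the class's median added, as in eight of ten or more of these steps.

This step's own sum, 19.8 kcal/mol, misses its barrier at B3LYP-D3(BJ)/def2-SVP by 0.2 kcal/mol: within the allowance; without the median added the miss is 8.7 kcal/mol; this step is itself among the 54 steps counted.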